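The dimethylcarbamoyl member: `CN(C)C(=O)[C:1]1=[CH:8][C@@H:6](C)[O:2]1>>CN(C)C(=O)[C:1](/[CH:8]=[CH:6]/C)=[O:2]`. The chloro member: `C[C@@H:6]1[CH:8]=[C:1](Cl)[O:2]1>>C/[CH:6]=[CH:8]/[C:1](Cl)=[O:2]`. Taken from left to right as drawn, each of the two reactions is a four-electron ring opening of a 2H-oxete.

In both reactions the left-hand side is one molecule with a four-membered ring of C1, C8, C6 and O2, in which C1 and C8 are joined by a double bond and C6 is a stereocentre carrying a methyl group. The right-hand side of both is one open-chain molecule: C1 is a carbonyl carbon, and C8 and C6 form a carbon-carbon double bond drawn trans. O2-C6 breaks, and the ring is gone. O2-C1 rises to a double bond, C8-C6 rises to a double bond, and C1-C8 drops to a single bond. The one group that differs between the members stands on C1: the dimethylcarbamoyl member has a dimethylcarbamoyl group there, attached through its own carbonyl carbon, and the chloro member has a chlorine atom. On the left-hand side this group sits directly on C1, a ring atom whose bonds to O2 and C8 both change. On the right-hand side it sits on that same atom, between O2 and C8 in the new carbonyl unit.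

Lower means more negative or less positive, and a lower member is named only where the two differ by more than 1.0 kcal/mol; neither the level nor the medium changes: each number is a reaction energy at B3LYP-D3(BJ)/def2-SVP in the gas phase; the structures of reactants and products were optimised once, at B3LYP-D3(BJ)/def2-SVP, and their harmonic frequencies come from that level too; either member's reaction energy is a difference between the reactant and the product, each at its lowest located minimum: right-hand side less left-hand side; in the zero-point-corrected energy each molecule's electronic energy is raised by the zero-point energy of its harmonic vibrations. The reaction energies in electronic energy are -27.5 kcal/mol (the dimethylcarbamoyl member) and -39.1 kcal/mol (the chloro member), so that the chloro member lies 11.6 kcal/mol lower. Taken in the zero-point-corrected energy, the reaction energy is -28.1 kcal/mol in the dimethylcarbamoyl member's case and -39.6 kcal/mol in the chloro member's; the two differ by 11.5 kcal/mol, with the chloro member the lower. On paper, the chloro member's reaction forwards and the dimethylcarbamoyl member's backwards add up to an exchange, whose energy is the chloro member's reaction energy less the dimethylcarbamoyl member's. The dimethylcarbamoyl member's reaction energy shifts by -0.6 kcal/mol between electronic energy and the zero-point-corrected energy; the chloro member's shifts by -0.5 kcal/mol; with its sign, the difference is -11.6 kcal/mol before and -11.5 kcal/mol after the change, 0.1 kcal/mol apart. Within the class (367 counted pairs from 263 reactions), this change of the kind of energy shifts a reaction energy by 0.5 kcal/mol and the difference within a pair by 0.1 kcal/mol, median sizes; in eight pairs out of ten the difference changes by at most 0.3 kcal/mol; of 302 pairs with a lower member in electronic energy, that member is still the lower in the zero-point-corrected energy in 297, the other one in none, and the call is too close in 5; this pair was itself counted for the class. Given a further pair from this class, no correction is applied: the difference in electronic energy is taken over in the zero-point-corrected energy, and eight times out of ten that misses by 0.3 kcal/mol or less; the lower member stays the lower in 297 of 302 pairs that can be ranked; single reaction energies are shifted at least twice as much, 0.5 kcal/mol against 0.1 kcal/mol in the median; what is measured is the change of the kind of energy, not the error of the harmonic treatment. This pair: a change of 0.1 kcal/mol in the difference, within the 0.3 kcal/mol that covers eight pairs in ten; the chloro member stays the lower member, in electronic energy and in the zero-point-corrected energy.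

How often such an estimate holds was counted on some computed cases of the class; for further cases it may hold less often.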